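Notes to self, reading the drawing for what stands at the reacting atoms: `C1CC1[N+:1](=[CH2:8])[O-:4].C1COC([C:2]#[N:7])O1>>C1COC([C:2]2=[N:7][CH2:8][N:1](C3CC3)[O:4]2)O1`. As drawn, from left to right, this step is a 1,3-dipolar cycloaddition of a nitrone to a nitrile.

The nitrone has three reacting atoms in a row: C8, N1 and O4. C8 is a bare methylene end, two hydrogens and nothing else. N1 carries the formal plus charge and a cyclopropyl ring, attached directly through one of its three ring carbons. O4 carries the formal minus charge and has N1 as its one neighbour. C8-N1 is drawn as a double bond, N1-O4 as a single one.

The nitrile has two reacting atoms, C2 and N7, joined by a triple bond. N7 is the terminal atom and bears nothing beyond C2. C2 bears a dioxolane ring: it is attached to the ring carbon that stands between the two ring oxygens, and that carbon has one hydrogen. Neither of those oxygens is a reacting atom, and no atom of the cyclopropyl ring is one either.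

Two bonds form. C8-N7 joins the methylene end of the nitrone to the nitrile nitrogen, and O4-C2 joins the nitrone oxygen to the nitrile carbon. In the same step C8-N1 drops to a single bond, and N7-C2 drops from a triple to a double bond. N1-O4 is drawn single on both sides. The product has a new ring through C2, N7, C8, N1 and O4, with the dioxolane ring on C2, the cyclopropyl ring on N1, and no formal charges.

Counted from the separated molecules; in this class two molecules meet at the saddle point; all at B3LYP-D3(BJ)/def2-SVP in the gas phase, the geometries and harmonic frequencies too. Added here is the change in zero-point energy, the energy that a molecule's vibrations keep even at absolute zero. 6.1 kcal/mol in electronic energy, 7.9 kcal/mol with zero-point energy: a correction of +1.8 kcal/mol. Four in five of 49 counted reactions of the class show a correction from +1.1 kcal/mol to +1.7 kcal/mol, median +1.5 kcal/mol. Among these reactions a correction of +1.5 kcal/mol brought the electronic barrier to the one with zero-point energy, within a margin of 0.4 kcal/mol, in at least four cases in five. 6.1 kcal/mol plus 1.5 kcal/mol makes 7.6 kcal/mol; computed: 7.9 kcal/mol; the gap, 0.3 kcal/mol, lies inside the margin.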